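The bonds to account for in `C[C:2](C)=[O+:9][O-:8].C1CC1C[NH2:5]>>C[C:2](C)([O:9][OH:8])[NH:5]CC1CC1`: C2-N5 and O8-H5 have to form, and N5-H5 has to break. H5 starts on N5 and finishes on O8, and N5 ends up on C2. On the left, C2 carries two methyl groups and is drawn double to O9; O9 holds the formal plus charge, and O8, joined to O9, holds the formal minus. The other partner is a primary amine: a methylene group links its nitrogen to a three-membered carbon ring, and that ring is drawn the same on both sides. On the right, C2 carries both methyl groups, N5 and O9, so C2-O9 drops to a single bond. O9 stays joined to O8, O8 now carries the former H5, and N5 keeps its other hydrogen. No formal charge remains in the drawn product.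

As drawn, from left to right, this step is an addition of an N-H bond across a carbonyl oxide.

Conventions for these notes, fixed now. Unless something else is named, an energy here is an electronic energy at B3LYP-D3(BJ)/def2-SVP in the gas phase and a barrier is counted from the complex of the two partners. The charges are IAO charges and the bond orders are of Wiberg's kind, in the IAO basis.

Start with C2 and N5, then O8 and H5: 25% into the stretch of the path in which the bonds change, the electronic energy at B3LYP-D3(BJ)/def2-SVP in the gas phase stands at 3.9 kcal/mol above the complex of the two partners; C2-N5 is 2.16 Å long (bond order 0.28), O8-H5 is 1.95 Å long (0.08), N5-H5 is 1.04 Å long (0.83).

Where does the transition state lie? The transition state comes at 29% of the stretch of the path in which the bonds change.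

How high is it? The climb comes out as a 3.9 kcal/mol barrier at B3LYP-D3(BJ)/def2-SVP in the gas phase, in electronic energy, above the complex of the two partners. Beside that stands a 4.0 kcal/mol barrier at ωB97M-V/def2-TZVP//B3LYP-D3(BJ)/def2-SVP in the gas phase, in electronic energy, above the complex of the two partners.

How far have the three bonds moved at that point? At the transition state the three forming and breaking bonds stand, on average, at 15% of their change in bond order; under 40% counts as early and over 60% as late, so it is early; the per cent of the stretch measures something else, the place on the way.

Which of the two new bonds has come further there? At the transition state, O8-H5 is less advanced than C2-N5.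

And how does the breaking bond N5-H5 stand against the other two? C2-N5 is further along than N5-H5 at the transition state, and at the transition state, N5-H5 and O8-H5 are about equally far along.

Now to H5 and the two bonds it is part of, N5-H5 and O8-H5, with C2-N5 alongside: 76% into the stretch of the path in which the bonds change, the electronic energy at B3LYP-D3(BJ)/def2-SVP in the gas phase stands at 6.8 kcal/mol below the complex of the two partners; C2-N5 is 1.65 Å long (bond order 0.81), O8-H5 is 1.33 Å long (0.42), N5-H5 is 1.27 Å long (0.48).

The path goes on beyond the point at 76% of that stretch: the energy there is still 22.9 kcal/mol above the minimum at the product end of the path. The calculation gives a -29.7 kcal/mol reaction energy at B3LYP-D3(BJ)/def2-SVP in the gas phase, in electronic energy, between the minima at the two ends of the path.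

Do the bonds change together or one after the other? Along the path O8-H5 lags behind C2-N5, and along the path N5-H5 lags behind C2-N5.

What about the two bonds to H5? Along the path O8-H5 and N5-H5 change together.

At what point of the stretch does each bond reach the middle of its change? C2-N5 reaches half of its change at 48% of the stretch of the path in which the bonds change, and O8-H5 reaches half of its change at 75% of that stretch. N5-H5 reaches half of its change at 75% of that stretch.

The path has a single stage.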